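In the reaction `c1coc([C:3]2=[CH:5][CH2:2][S:7][CH:4]=[CH:1]2)c1>>c1coc(/[C:3](=[CH:1]/[CH:4]=[S:7])[CH:5]=[CH2:2])c1`, C3 bears a furan ring, attached through the furan carbon next to oxygen, and this is the one substituent on the six-membered sulfur ring of the reactant. The reacting sulfur S7 has two carbon neighbours: C2, a methylene carbon, and C4, which carries one hydrogen. C2 is also bonded to C5, and C5 carries one hydrogen and a double bond to C3. On its other side C3 is singly bonded to C1, and C1 is double-bonded to C4. The step drawn here, read from left to right, is a six-electron ring opening of a 2H-thiopyran, in which the bond from sulfur to the saturated ring carbon breaks, to an open-chain thiocarbonyl compound with a cis middle double bond. In the drawing, S7-C2 breaks and the ring is open. C2-C5 rises to a double bond and C5-C3 drops to a single bond. C3-C1 rises to a double bond and C1-C4 drops to a single bond. S7-C4 rises to a double bond. The new open chain carries a terminal methylene carbon at C2 and a terminal sulfur at S7, and C3 now bears the furan ring, a vinyl group and its double bond to C1. Counted from the reactant at its lowest located minimum: electronic energies, gas phase, geometries from B3LYP-D3(BJ)/def2-SVP throughout. This step's barrier is 21.9 kcal/mol at B3LYP-D3(BJ)/def2-SVP and 30.6 kcal/mol at ωB97M-V/def2-TZVP: it moves by +8.7 kcal/mol. Computed alike, 290 steps of its class show a median move of +8.0 kcal/mol; eight of ten are found in the span from +7.2 kcal/mol to +8.5 kcal/mol: this step lies over the upper end of that span. The barrier at ωB97M-V/def2-TZVP of a next step computed alike is estimated by its barrier at B3LYP-D3(BJ)/def2-SVP with the class's median added, give or take 0.8 kcal/mol: the sum lay that near in eight of ten or more of the steps counted. Taken as it is, this step's barrier at B3LYP-D3(BJ)/def2-SVP misses the one at ωB97M-V/def2-TZVP by 8.7 kcal/mol; the sum with the median is 29.9 kcal/mol, 0.7 kcal/mol the distance left: within the allowance; the allowance is the greater distance from the median to an end of the span, so a step past the end nearer the median may still lie within it. This step belongs to the 290 steps counted.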